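`C[SiH:5](C)[CH2:3]/[CH:8]=[CH:9]/OC(F)(F)F>>C[SiH:5](C)[C@H:9](OC(F)(F)F)[CH:8]=[CH2:3]` and `CC(C)C/[CH:9]=[CH:8]/[CH2:3][SiH:5](C)C>>CC(C)C[C@H:9]([CH:8]=[CH2:3])[SiH:5](C)C`

Read from left to right, both reactions drawn here are of one class: each is a 1,3-silyl shift of an allylsilane.

Same skeleton in both reactions: a three-carbon allyl unit, C3, C8 and C9, with the silicon atom Si5 bonded to the end carbon C3. Si5 also carries two methyl groups and one hydrogen, and these stay in place. In each reactant C3 is a methylene, and C8 and C9 share the double bond. The trifluoromethoxy member and the isobutyl member have identical bond changes: Si5-C9 forms and Si5-C3 breaks. C8-C9 drops to a single bond, and C3-C8 rises to a double bond.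

The one group changed is the one on C9. In the trifluoromethoxy member it is a trifluoromethoxy group, attached to C9 through its oxygen. In the isobutyl member it is an isobutyl group, attached to C9 through its methylene carbon. Either way, the group sits directly on the atom that gains the bond to silicon, and C3, the atom that loses silicon, is further off.

Each product is a silane with a terminal vinyl group, C3 being its methylene end. C9 is now a stereocentre as drawn, bearing Si5, the varied group, C8 and one hydrogen.

Both members' barriers are counted from the reactant at its lowest located minimum; the energies at both levels rest on the geometries optimised at B3LYP-D3(BJ)/def2-SVP; a gap is called only where it is larger than 1.0 kcal/mol; the numbers compared are electronic energies in the gas phase.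

For the trifluoromethoxy member the barrier at B3LYP/def2-SVP is 55.8 kcal/mol, for the isobutyl member it is 52.9 kcal/mol, a gap of 2.9 kcal/mol with the isobutyl member as the lower.

The trifluoromethoxy member comes to a barrier of 53.9 kcal/mol at B3LYP-D3(BJ)/def2-SVP, the isobutyl member to one of 51.3 kcal/mol; between the two lies a gap of 2.6 kcal/mol, the isobutyl member being the lower.

With the change of level the trifluoromethoxy member's barrier moves by -1.9 kcal/mol and the isobutyl member's by -1.6 kcal/mol; with its sign, as the isobutyl member's barrier less the trifluoromethoxy member's, the gap reads -2.9 kcal/mol and then -2.6 kcal/mol: a move of 0.3 kcal/mol.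

Across 245 counted pairs of 186 reactions in this class, the sizes of the moves have these medians: 2.0 kcal/mol for a barrier, 0.4 kcal/mol for a gap; for eight of ten gaps the move is 0.8 kcal/mol or less; among the 158 pairs with a called gap at B3LYP/def2-SVP the order is the same at B3LYP-D3(BJ)/def2-SVP for 145, the other way round for none and too close to call for 13; the count holds this pair too.

If a further pair of this class is in question, the gap at B3LYP/def2-SVP stands for the gap at B3LYP-D3(BJ)/def2-SVP, give or take 0.8 kcal/mol in eight cases of ten; a single barrier is another matter: its median move, 2.0 kcal/mol, is at least twice the gap's, 0.4 kcal/mol; the 0.8 kcal/mol comes from the spread of the gaps' moves and holds nothing of the error of either level.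

The gap of this pair moves by 0.3 kcal/mol, which lies within the 0.8 kcal/mol of eight in ten; the order of the two holds, with the isobutyl member the lower at B3LYP/def2-SVP as at B3LYP-D3(BJ)/def2-SVP.

How often such an estimate holds was counted on some computed cases of the class; for further cases it may hold less often.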